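What exactly changes between the two molecules of this step, and what margin do I keep on a further step of its class?

Begin with the drawing and the groups on the reacting atoms: `COC(=O)Oc1ccc[c:5]([O:6]/[C:9](C)=[N:4]/C)c1>>COC(=O)Oc1ccc[c:5]([N:4](C)[C:9](C)=[O:6])c1`. The step drawn here, read from left to right, is a Chapman rearrangement.

Take the left side, `C/[N:4]=[C:9](\C)[O:6][c:5]1cccc(OC(=O)OC)c1`, first. It is an aryl imidate: a benzene ring carries two oxygen substituents, with one ring carbon between the two carbons that bear them. The reacting ring carbon is C5, and both of its ring neighbours carry hydrogen. C5 is bonded to O6, and O6 is bonded to C9. C9 carries a methyl group and is double-bonded to N4, which carries a methyl group of its own. The other oxygen on the ring belongs to a methyl carbonate group, whose carbonyl carbon also bears a methoxy group.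

The right side, `COC(=O)Oc1ccc[c:5]([N:4](C)[C:9](C)=[O:6])c1`, is an amide. Its nitrogen, N4, is now bonded to three carbons: the ring carbon C5, the carbonyl carbon C9 and its methyl carbon. C9 is bonded to N4, to O6 and to its methyl group.

Between these two structures, the new bond C5-N4 forms and C5-O6 breaks. O6-C9 rises to a double bond, and C9-N4 drops to a single bond. O6 ends up bonded to C9 alone, as a carbonyl oxygen.

A reaction energy is the difference between the reactant and the product, each at its lowest located minimum; the geometries come from B3LYP-D3(BJ)/def2-SVP and stay the same at both levels; the energies are electronic, in the gas phase. This step's reaction energy is -22.1 kcal/mol at B3LYP-D3(BJ)/def2-SVP and -21.4 kcal/mol at ωB97M-V/def2-TZVP; that is a shift of +0.7 kcal/mol. For this class (151 counted steps), the same change of level shifts the reaction energy by +1.2 kcal/mol in the median, by 0.0 kcal/mol to +2.1 kcal/mol in eight of ten; this step is among those counted and lies inside that span. On a further step of the class, the estimate of the reaction energy at ωB97M-V/def2-TZVP is the value at B3LYP-D3(BJ)/def2-SVP plus 1.2 kcal/mol, usually to within 1.2 kcal/mol (how far the span above reaches from its median); what the margin covers is the shift's spread among the counted steps, not the error of either level. On this step: -22.1 kcal/mol plus 1.2 kcal/mol gives -20.9 kcal/mol, against -21.4 kcal/mol at ωB97M-V/def2-TZVP, 0.5 kcal/mol away, inside the margin.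

How often such an estimate holds was counted on some computed cases of the class; for further cases it may hold less often.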